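The forecaster could see the structures, the bonds that change, the level and the medium; it could see no number from the calculation. The step it faced is `C[N+:6](C)([O-:3])[CH2:8]/[CH:5]=[CH:9]/C1CCC1>>C[N:6](C)[O:3][C@@H:9](C1CCC1)[CH:5]=[CH2:8]`.

As drawn, from left to right, this step is a [2,3]-Meisenheimer rearrangement of an allylic amine oxide.

What do the structures show? In the reactant N6 carries two methyl groups, the oxygen O3 and a chain that begins at C8. N6 bears the formal positive charge and O3 the formal negative one. C8 is a methylene carbon joined to C5, C5 is double-bonded to C9, and C9 carries a cyclobutyl ring of four carbons. In the product O3 stands between N6 and C9, and the chain ends in a terminal alkene. C9-O3 forms and C8-N6 breaks. C9-C5 drops to a single bond, and C5-C8 rises to a double bond.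

What barrier would a reader of the structures name? The forecaster reasoned that a weak, charge-separated nitrogen-oxygen unit would give way to a neutral product. The forecaster reasoned that the carbon-oxygen bond to be made would be stronger than the carbon-nitrogen bond to be lost. The cyclobutyl group on C9 was thought to hinder the oxygen a little and to help carry partial positive character there. The forecaster thought the two methyl groups on N6 would matter little. The forecaster concluded that these points would lead to one figure for the barrier in enthalpy.

What would the saddle point look like? The forecaster pictured C8-N6 as clearly stretched there. The forecaster pictured C9-O3 as still long. The forecaster reasoned that a strong driving force would pull the transition state toward the reactant side, and the forecaster argued that the stretch of the breaking bond would offset this. The forecaster concluded that the transition state would be central.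

How long is the breaking bond at the saddle point? The optimised reactant carries C8-N6 at 1.55 Å at the reactant end of the path, and the saddle point shows C8-N6 at 2.14 Å at the transition state. The forecast of 2.10 Å for C8-N6 proved 0.04 Å too short, which counts as a hit.

And the forming bond? Computed, the product has C9-O3 at 1.43 Å at the product end of the path, and the saddle point has C9-O3 at 2.18 Å at the transition state. The forecast of 2.05 Å for C9-O3 proved 0.13 Å too short, which counts as a hit.

How far has each bond come on the way to the product? The charges are IAO charges and the bond orders are of Wiberg's kind, in the IAO basis, at B3LYP-D3(BJ)/def2-SVP. The saddle point shows a bond order of 0.29 for C9-O3 at the transition state and a bond order of 0.35 for C8-N6. Within the allyl chain it has a bond order of 1.43 for C5-C8 and a bond order of 1.49 for C9-C5. C8-N6 has covered 59% of the way to its product bond order, while C9-O3 has covered 29% of the way to its product bond order. The two forming and breaking bonds have made 44% of their change in bond order on average, and the calculation assigns a synchronicity of 0.66 at the transition state. The blind forecast that the transition state would be central holds: the saddle point is central.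

What do the oxygen and the nitrogen carry along the way? The computed charges set O3 with a charge of -0.71 e at the reactant end of the path beside O3 with a charge of -0.49 e at the transition state. For the nitrogen the same comparison sets N6 with a charge of 0.28 e at the reactant end of the path beside N6 with a charge of 0.16 e at the transition state.

How does the energy run along the path? The setting, unless another is named: enthalpy, ωB97M-V/def2-TZVP//B3LYP-D3(BJ)/def2-SVP, the gas phase, with a barrier measured from the minimum at the reactant end of the path. The overall step comes with a reaction energy that comes to -15.2 kcal/mol between the minima at the two ends of the path, in enthalpy at ωB97M-V/def2-TZVP//B3LYP-D3(BJ)/def2-SVP in the gas phase.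

How does a continuum medium act on the barrier? The barrier, counted from the reactant at its lowest located minimum, rises by 2.8 kcal/mol on the way from the gas phase into the SMD (solvation model based on density) continuum model of toluene, at B3LYP-D3(BJ)/def2-SVP, in electronic energy. The barrier, counted from the reactant at its lowest located minimum, rises by 5.3 kcal/mol on the way from the gas phase into the SMD (solvation model based on density) continuum model of acetonitrile, at B3LYP-D3(BJ)/def2-SVP, in electronic energy.

And how high is the barrier itself? Level after level on the same structures (the saddle point and the minima on both sides, from B3LYP-D3(BJ)/def2-SVP), the barrier in enthalpy above the minimum at the reactant end of the path in the gas phase reads 7.8 kcal/mol at B3LYP-D3(BJ)/def2-SVP, 19.7 kcal/mol at M06-2X/def2-TZVP, 13.8 kcal/mol at PBE0-D3(BJ)/def2-TZVP, 17.2 kcal/mol at ωB97X-D/def2-TZVP and 17.9 kcal/mol at ωB97M-V/def2-TZVP. The blind forecast of 20.0 kcal/mol for the barrier in enthalpy above the minimum at the reactant end of the path at ωB97M-V/def2-TZVP//B3LYP-D3(BJ)/def2-SVP in the gas phase proved 2.1 kcal/mol too high.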